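`[BH3-:3][NH3+:1].C1CC([C:9](C2CC2)=[O:7])C1`

Bonds to make and break, by label: H1-O7 and H3-C9 to make, H1-N1 and B3-H3 to break, in `[BH3-:3][NH3+:1].C1CC([C:9](C2CC2)=[O:7])C1>>[BH2:3][NH2:1].C1CC([C@@H:9](C2CC2)[OH:7])C1`. As drawn, from left to right, this step is a transfer of two hydrogens from an amine borane to a carbonyl group. The amine borane on the left is one boron-nitrogen unit, B3 bonded to N1, with a formal negative charge on B3 and a formal positive charge on N1. Three hydrogens sit on each of these two atoms; of those six, H1 on N1 and H3 on B3 are the two that change partner. The other molecule is a ketone: C9 carries O7 by a double bond, and its two carbon substituents are a cyclopropyl ring and a cyclobutyl ring. H3 passes to C9, H1 passes to O7, and C9-O7 drops to a single bond. On the right, B3 and N1 keep two hydrogens each and are both formally neutral. The alcohol on the right has four different groups on C9, and it is drawn with a defined configuration at that carbon. The geometries are those optimised in the gas phase, and a solvent model enters by single-point energies on them; one level serves throughout, B3LYP-D3(BJ)/def2-SVP, and the energies are electronic; a barrier is counted from the separated molecules. This step's barrier stands at 11.1 kcal/mol in a conductor-like polarizable continuum model of acetonitrile and at 12.5 kcal/mol in the SMD (solvation model based on density) continuum model of acetonitrile, a shift of +1.4 kcal/mol with the change of model. In the class as counted, 292 steps, a median shift of +1.4 kcal/mol is found, and a span of +1.1 kcal/mol to +1.6 kcal/mol for eight of ten; this step, itself counted, lies within that span. If a further step of this class is in question, the barrier in the SMD model of acetonitrile is estimated as the one in the conductor-like model of acetonitrile plus 1.4 kcal/mol; the margin that goes with the estimate is 0.3 kcal/mol, the farthest that the span runs from its median; the margin speaks of the shift alone and leaves open whether either model is right. For the step at hand, 11.1 kcal/mol plus 1.4 kcal/mol gives 12.5 kcal/mol, the very value computed in the SMD model of acetonitrile, to the tenth; had nothing been added, 1.4 kcal/mol would lie between the two.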